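`N/[CH:9]=[CH:6]\[C:3](O)=[CH:7]\N`

A: One bond has to be made: C7-C9 forms between the two amino-bearing ends of `N/[CH:9]=[CH:6]\[C:3](O)=[CH:7]\N`. Nothing has to be cut outright. In the drawn structures C3-C7 drops to a single bond, C6-C9 drops to a single bond, and C3-C6 rises to a double bond.

B: So the chain C9, C6, C3, C7 shuts on itself. What comes out?

A: The cyclobutene `N[CH:9]1[CH:6]=[C:3](O)[CH:7]1N`, with the hydroxyl group still on C3 and an amino group on each of C7 and C9. At the saddle point the reacting atoms form a ring of four atoms.

B: Where do the geometries come from?

A: The saddle point and the minima on both sides were optimised at B3LYP-D3(BJ)/def2-SVP in the gas phase. The other levels are single points on those structures.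

B: Then two things are open. How high is the climb to the closing ring? And how much does that number move when the level is changed?

A: The convention comes in here: energies are given in electronic energy at B3LYP-D3(BJ)/def2-SVP in the gas phase, unless something else is named, and a barrier is counted from the minimum at the reactant end of the path.

B: Take the shifts before the barriers. What does removing the dispersion term do, with the basis set kept?

A: For that change the calculation gives a clear statement: set against B3LYP-D3(BJ)/def2-SVP, B3LYP/def2-SVP//B3LYP-D3(BJ)/def2-SVP moves the barrier, counted from the minimum at the reactant end of the path, by 0.9 kcal/mol, which counts as about the same, both in electronic energy in the gas phase.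

B: And going over to the third level, on the same structures?

A: There the calculation says that, set against B3LYP-D3(BJ)/def2-SVP, ωB97M-V/def2-TZVP//B3LYP-D3(BJ)/def2-SVP moves the barrier, counted from the minimum at the reactant end of the path, by 0.6 kcal/mol, which counts as about the same, both in electronic energy in the gas phase.

B: Now the heights themselves, in the same order of levels.

A: For the ring closure at C7-C9 the calculation finds that the barrier in electronic energy above the minimum at the reactant end of the path in the gas phase, always with the saddle point and the minima on both sides as optimised at B3LYP-D3(BJ)/def2-SVP, comes to 43.3 kcal/mol at B3LYP-D3(BJ)/def2-SVP, 44.2 kcal/mol at B3LYP/def2-SVP and 43.9 kcal/mol at ωB97M-V/def2-TZVP.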